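`F[C:4][F:1].Cl[C:5]#[C:8]c1ccccc1`

Start with what sits where. C4 carries two fluorines and nothing else. C5 carries a chlorine, C8 carries the phenyl ring, and C5 and C8 are joined by a triple bond. The whole step as drawn: `F[C:4][F:1].Cl[C:5]#[C:8]c1ccccc1>>F[C:4]1([F:1])[C:5](Cl)=[C:8]1c1ccccc1`. As drawn, from left to right, this step is an addition of a singlet carbene to an alkyne (a cyclopropene forms). C4-C5 and C4-C8 form, and C4 ends up bonded to both alkyne carbons. On the right C5 and C8 are drawn with a double bond, still holding the chlorine and the phenyl ring. The ring on the right has three atoms.

The forecaster pictured the carbene as an electrophile that the two fluorine lone pairs would stabilise. It reasoned that such a carbene should be sluggish and should need real activation to add. The forecaster argued that the loss of alkyne pi bonding would add to that cost. The forecaster expected C4-C5 to form ahead of C4-C8. It reasoned, mistakenly, that the chlorine lone pair on C5 should accommodate positive character better than C8 could; in fact the phenyl ring makes C8 the better site for it. The forecaster assumed one smooth stage through a single transition state, with no pause at an intermediate. The forecaster reasoned that two new carbon-carbon bonds should make the addition exothermic, and that the transition state should sit early.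

Now the calculation. Convention for these notes: energies are given in electronic energy at B3LYP-D3(BJ)/def2-SVP in the gas phase and a barrier is counted from the complex of the two partners, unless something else is named. The bond orders are of Wiberg's kind, in the IAO basis.

Where does the transition state lie? The transition state is reached at 24% of the stretch of the path in which the bonds change. Now C4-C5 and C4-C8: the point at 25% of the stretch of the path in which the bonds change has an electronic energy at B3LYP-D3(BJ)/def2-SVP in the gas phase of 5.5 kcal/mol above the complex of the two partners, with 2.10 Å for C4-C5 (bond order 0.32), 2.57 Å for C4-C8 (0.21).

The calculation gives the step a barrier that comes to 9.6 kcal/mol in electronic energy above the complex of the two partners at ωB97M-V/def2-TZVP//B3LYP-D3(BJ)/def2-SVP in the gas phase. Beside it stands a barrier that comes to 5.5 kcal/mol in electronic energy above the complex of the two partners at B3LYP-D3(BJ)/def2-SVP in the gas phase. The blind forecast of 10.0 kcal/mol for the barrier in electronic energy above the complex of the two partners at B3LYP-D3(BJ)/def2-SVP in the gas phase turned out 4.5 kcal/mol too high. On where the saddle point sits, the blind forecast that the transition state would be early holds: the two forming bonds have made 24% of their change in bond order at the transition state, on average: by that measure (under 40% early, over 60% late) it is early; where it lies on the way, in per cent of the stretch, is another measure. The blind forecast that C4-C5 would change before C4-C8 along the path has the numbers leaning in its favour: they put C4-C5 ahead, though not by enough on every measure for a firm call. For the profile as a whole, the forecast that the path would run in one stage holds: the path has a single stage.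

Then come C4-C5 and C4-C8 once more: the point at 97% of the stretch of the path in which the bonds change has an electronic energy at B3LYP-D3(BJ)/def2-SVP in the gas phase of 36.9 kcal/mol below the complex of the two partners, with 1.41 Å for C4-C5 (bond order 1.05), 1.61 Å for C4-C8 (0.80). The point at 97% of that stretch is not the path's end: its energy stands 20.1 kcal/mol above the minimum at the product end of the path. The step has a reaction energy that comes to -57.0 kcal/mol in electronic energy between the minima at the two ends of the path at B3LYP-D3(BJ)/def2-SVP in the gas phase.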